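Frontier orbital energies open the reading of the two molecules in `C[CH:9]=[N+:4]=[N-:2].C[C:3](C)=[S:8]>>C[C@@H:9]1[N:4]=[N:2][C:3](C)(C)[S:8]1`. Partner A is `C[CH:9]=[N+:4]=[N-:2]`, which bears N2, N4 and C9, and partner B is `C[C:3](C)=[S:8]`, which bears C3 and S8. The step drawn here, read from left to right, is a 1,3-dipolar cycloaddition of a diazo compound to a thiocarbonyl group. The level is ωB97M-V/def2-TZVP//B3LYP-D3(BJ)/def2-SVP in the gas phase and the energies are given in electronic energy, unless something else is named; a barrier is counted from the separated molecules. For the occupied orbitals, the calculation places the HOMO of partner A at -5.7 eV at B3LYP-D3(BJ)/def2-SVP and the HOMO of partner B at -5.8 eV at B3LYP-D3(BJ)/def2-SVP. The empty orbitals are the LUMO of partner A at -1.2 eV at B3LYP-D3(BJ)/def2-SVP and the LUMO of partner B at -1.9 eV at B3LYP-D3(BJ)/def2-SVP. Which pairing of an occupied with an empty orbital lies closer? The gap from the HOMO of partner B to the LUMO of partner A at B3LYP-D3(BJ)/def2-SVP, 4.6 eV, is larger than the gap from the HOMO of partner A to the LUMO of partner B at B3LYP-D3(BJ)/def2-SVP, 3.8 eV.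

The structures then set out the work of the step. In partner A, C9 carries a methyl group and a hydrogen and is doubly bonded to N4, which bears the formal positive charge, while the terminal N2 bears the formal negative charge. In partner B, C3 carries two methyl groups and is doubly bonded to S8. Two bonds form, C9-S8 and N2-C3, and the product is a ring of five atoms in which N4 and N2 stay doubly bonded. C9-N4 drops to a single bond, and S8-C3 drops to a single bond. Does one of the new bonds run ahead of the other? Where between the two ends of the path does the transition state lie?

By bond order is meant the Wiberg bond order in the IAO basis, by charge the IAO charge, at B3LYP-D3(BJ)/def2-SVP. The optimised saddle point has 2.51 Å for C9-S8 and 2.25 Å for N2-C3 at the transition state. The finished ring has C9-S8 measuring 1.84 Å at the product end of the path and N2-C3 measuring 1.48 Å. As for the new bonds, the bond order of C9-S8 at the transition state, 0.30, and that of N2-C3, 0.29, are about the same. The two forming bonds have made 29% of their change in bond order on average at the transition state, and at the transition state, C9-S8 and N2-C3 are about equally far along. The bonds already present in the partners show a bond order of 1.35 for C9-N4 at the transition state and a bond order of 1.54 for S8-C3, next to a bond order of 2.26 for N4-N2. Along the path C9-S8 and N2-C3 change together, and the path runs in one stage. The transition state is early.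

Which partner gives electrons on the way to this point? Partner A has given up 0.17 e of charge at the transition state, and partner B has taken up 0.17 e of charge at the transition state. What does it cost to bend each partner into shape? The electronic distortion energy of partner B at B3LYP-D3(BJ)/def2-SVP in the gas phase, 4.6 kcal/mol, is smaller than that of partner A, 12.7 kcal/mol. Opposite these costs stands an electronic interaction energy of -17.8 kcal/mol between the two distorted partners at the transition state at B3LYP-D3(BJ)/def2-SVP in the gas phase.

How high is the step, measured from the separate partners? The calculation gives a 2.7 kcal/mol barrier in electronic energy above the separated molecules at ωB97M-V/def2-TZVP//B3LYP-D3(BJ)/def2-SVP in the gas phase. Where does the step end? The ring closes with a reaction energy in electronic energy between the separate, relaxed molecules of the two sides at ωB97M-V/def2-TZVP//B3LYP-D3(BJ)/def2-SVP in the gas phase that comes to -38.7 kcal/mol.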